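`[H]/[N:7]=[N:5]\OC.C[CH:1](C)[CH3:6]`

Student: What does it do to this double hydrogen transfer if the methyl group on N5 is replaced by a methoxy group?

Begin with what is drawn. The methoxy member is `[H]/[N:7]=[N:5]\OC.C[CH:1](C)[CH3:6]>>C[C:1](C)=[CH2:6].CO[NH:5][NH2:7]`, the methyl member `[H]/[N:7]=[N:5]\C.C[CH:1](C)[CH3:6]>>C[C:1](C)=[CH2:6].C[NH:5][NH2:7]`. The alkane `C[CH:1](C)[CH3:6]` is common to both, and so is the alkene `[CH2:6]=[C:1](C)C`. The nitrogen partner is `[H]/[N:7]=[N:5]\OC` in one case and `[H]/[N:7]=[N:5]\C` in the other. The group that varies sits directly on N5, an atom that receives a hydrogen, and N5 is doubly bonded to N7, which receives the other one. Four bonds to hydrogen change: N5-H1 forms, N7-H6 forms, C1-H1 breaks and C6-H6 breaks. The six reacting atoms make up a ring at the saddle point. C1 is the tertiary carbon and C6 is a methyl carbon.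

A forecaster who saw only the structures reasoned that the hydrogen leaving the tertiary carbon would carry some hydride character. It reasoned that the methoxy oxygen should pull electrons from N5 and that this nitrogen would then take up H1 more willingly. The forecaster thought that the methyl group would instead push electrons weakly toward N5. It also argued that lone-pair repulsion should weaken the nitrogen-nitrogen double bond of the methoxy member. From this it expected the methoxy member to have the lower barrier.

For the energies, the level is B3LYP-D3/TZVP in the gas phase and the energies are given in electronic energy, unless something else is named; a barrier is counted from the separate reactants, each as the data set optimised it on its own. The energies are the RGD1 data set's own, at B3LYP-D3/TZVP; the set assigned each saddle point to its reaction with a trained classifier and reports no path followed from any of them at a DFT level; bond orders and charges are ours, at B3LYP-D3(BJ)/def2-SVP on the data set's geometries. On which barrier stands where: the blind forecast that the methoxy member would have the lower barrier does not hold: the barrier in electronic energy at B3LYP-D3/TZVP in the gas phase (above the separate reactants, each as the data set optimised it on its own) for the methoxy member, 50.6 kcal/mol, is higher than that for the methyl member, 42.0 kcal/mol. The calculation finds that the barrier in electronic energy at B3LYP-D3/TZVP in the gas phase (above the separate reactants, each as the data set optimised it on its own) of the methoxy member lies 8.6 kcal/mol above that of the methyl member. On the size of the gap: the blind forecast of 2.5 kcal/mol for the gap by which the methoxy member would lie below the other, both barriers taken in electronic energy at B3LYP-D3/TZVP in the gas phase (above the separate reactants, each as the data set optimised it on its own), came out 11.1 kcal/mol too large.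

Now the two saddle points, bond by bond. The group stands on N5. The bond to ask about there is the one between N5 and H1: N5-H1 at the transition state of the methyl member, 1.16 Å, is shorter than H1-N5 at the transition state of the methoxy member, 1.26 Å. Its partner on the carbon side comes next: C1-H1 at the transition state of the methoxy member, 1.40 Å, is shorter than H1-C1 at the transition state of the methyl member, 1.52 Å. For the other hydrogen, on the nitrogen side, H6-N7 at the transition state of the methoxy member, 1.26 Å, is shorter than N7-H6 at the transition state of the methyl member, 1.42 Å. On the carbon side of that hydrogen, H6-C6 at the transition state of the methyl member, 1.28 Å, is shorter than C6-H6 at the transition state of the methoxy member, 1.40 Å.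

Lengths are one measure; shares of change in bond order are another, and the bond orders are of Wiberg's kind, in the IAO basis, at B3LYP-D3(BJ)/def2-SVP on the data set's geometries. Within the methyl member, N5-H1 is further along than N7-H6 at the transition state of the methyl member, and at the transition state of the methyl member, H6-C6 is less advanced than H1-C1. Within the methoxy member, H1-N5 and H6-N7 are about equally far along at the transition state of the methoxy member, and C1-H1 and C6-H6 are about equally far along at the transition state of the methoxy member. On how evenly the bonds change, the calculation gives that the synchronicity at the transition state of the methyl member, 0.83, is smaller than that at the transition state of the methoxy member, 0.98. Averaged over the four bonds, the mean share of their change in bond order that the four forming and breaking bonds have made at the transition state of the methyl member, 55%, and that at the transition state of the methoxy member, 57%, are about the same, and the transition state is central in both members.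

What remains is the product side, `CONN` against `CNN`: the reaction energy in electronic energy at B3LYP-D3/TZVP in the gas phase (between the molecules of the two sides, each as the data set optimised it on its own) for the methyl member, 2.0 kcal/mol, is lower than that for the methoxy member, 20.3 kcal/mol.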